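I read the groups off the drawing: `FC(F)(F)O/[CH:1]=[CH:5]/[CH:7]=[CH:2]/CCCC[CH:3]=[CH2:4]>>FC(F)(F)O[C@H:1]1[CH2:4][C@@H:3]2CCCC[C@H:2]2[CH:7]=[CH:5]1`. C1 carries the trifluoromethoxy group. C5 and C7 each carry one hydrogen. C2 carries a chain of four methylene groups, and that chain ends at C3. C4 is a methylene end. So C1, C5, C7 and C2 make the diene, and C3 and C4 make the alkene.

Now the bonds. Two bonds form. C2-C3 forms. C1-C4 forms. C7-C5 rises to a double bond. C2-C7 drops to a single bond. C5-C1 drops to a single bond. C3-C4 drops to a single bond. The product has two six-membered rings. The saddle point in this calculation has a trans ring fusion.

As drawn, from left to right, this step is an intramolecular Diels-Alder reaction.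

What would one expect from the structures alone? The forecaster reasoned that the oxygen on C1 would donate, but that the trifluoromethyl group would blunt that donation. It expected only a mildly electron-rich diene. The forecaster judged that the alkene would bring no activation. It reasoned that the frontier orbitals would be poorly matched, so the barrier should be fairly high. The forecaster expected both bonds to form in a single event with no intermediate. It reasoned that the tether would pull C2 and C3 together, so C2-C3 should change before C1-C4. The forecaster concluded that a high barrier would put the transition state at a central point.

I turn to the calculation. What follows is electronic energy at B3LYP-D3(BJ)/def2-SVP in the gas phase wherever nothing else is named, with each barrier counted from the minimum at the reactant end of the path. For the bonds, by bond order is meant the Wiberg bond order in the IAO basis, by charge the IAO charge.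

Where does the transition state lie? The transition state comes at 44% of the stretch of the path in which the bonds change. The blind forecast that the transition state would be central does not hold: judged by how far the bond changes have come, the transition state is early.

How high is it? The calculation gives a barrier in electronic energy above the minimum at the reactant end of the path at B3LYP-D3(BJ)/def2-SVP in the gas phase that comes to 15.3 kcal/mol. Beside it stands a barrier in electronic energy above the minimum at the reactant end of the path at ωB97M-V/def2-TZVP//B3LYP-D3(BJ)/def2-SVP in the gas phase that comes to 21.1 kcal/mol. On the height, the blind forecast of 27.0 kcal/mol for the barrier in electronic energy above the minimum at the reactant end of the path at B3LYP-D3(BJ)/def2-SVP in the gas phase came out 11.7 kcal/mol too high.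

I look at C2-C3 and C1-C4 now. At 51% of the stretch of the path in which the bonds change the electronic energy at B3LYP-D3(BJ)/def2-SVP in the gas phase is 14.4 kcal/mol above the minimum at the reactant end of the path, with C2-C3 at 2.21 Å (bond order 0.43), C1-C4 at 2.18 Å (0.46).

Do the bonds change together or one after the other? At the transition state, C1-C4 and C2-C3 are about equally far along. I take each bond in turn. C2-C3 is half changed at 54% of the stretch of the path in which the bonds change. C1-C4 is half changed at 53% of that stretch. As to the sequence, the blind forecast that C2-C3 would change before C1-C4 along the path stays open: the calculation does not settle it. The forecast that the path would run in one stage holds: along the path the bonds change in one stage.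

I stay with C2-C3 and C1-C4 and go on along the path. At 96% of the stretch of the path in which the bonds change the electronic energy at B3LYP-D3(BJ)/def2-SVP in the gas phase is 27.3 kcal/mol below the minimum at the reactant end of the path, with C2-C3 at 1.71 Å (bond order 0.91), C1-C4 at 1.69 Å (0.93).

At 96% of that stretch the path is not yet at its end: the energy there lies 19.1 kcal/mol above the minimum at the product end of the path. The step carries a reaction energy of -46.4 kcal/mol in electronic energy between the minima at the two ends of the path at B3LYP-D3(BJ)/def2-SVP in the gas phase.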